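`[H]/N=[CH:1]\[CH:6](O)/[C:11](O)=[N:5]/C>>[H]/N=[CH:1]\[N:5](C)/[C:11](O)=[CH:6]\O` is the first reaction and `N#C[C@@H]1[C@@H]2[CH2:10][C@@H:4]2[O:2]1>>N#C[C@@H]1[C@H]([CH3:10])[C-:4]=[O+:2]1` is the second reaction. Which of the two has the higher barrier, the migration of an imine carbon from carbon to nitrogen along an open chain or the opening of a three-membered ring with a hydrogen passing from carbon to carbon, and how wide is the gap between them in electronic energy and in free energy?

The reactant of the first reaction, `[H]/N=[CH:1]\[CH:6](O)/[C:11](O)=[N:5]/C`, is an open chain. At one end stands an imine whose nitrogen bears a hydrogen and whose carbon is C1, itself bearing one hydrogen. C1 is bonded to C6, a saturated carbon that holds a hydroxyl group and one hydrogen. C6 is bonded in turn to C11, which carries a second hydroxyl group and is doubly bonded to N5, and N5 holds a methyl group. Counted off the drawing, the bonds to hydrogen are one on the imine nitrogen, one on C1, one on C6, one on each of the two hydroxyl oxygens and three in the methyl group, eight altogether. Four atoms take part in the change: C1, C6, C11 and N5. C6-C1 breaks and N5-C1 forms; the imine unit passes from a carbon atom to the nitrogen atom two positions along the chain. In the bridge between them, C11-C6 rises to a double bond and N5-C11 drops to a single bond. At the saddle point the reacting atoms form a ring of four. The product `[H]/N=[CH:1]\[N:5](C)/[C:11](O)=[CH:6]\O` is again an open chain. N5 now holds three carbon substituents, namely C1, C11 and its methyl group, and C1 lies between two nitrogen atoms. The carbon-carbon double bond of the product has a hydroxyl group at either end, and C6 keeps its hydrogen. Every bond to hydrogen of the reactant is found again in the product, on the same atom.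

The reactant of the second reaction, `N#C[C@@H]1[C@@H]2[CH2:10][C@@H:4]2[O:2]1`, is a bicycle. Its four-membered ring is made of O2, C4, an unlabelled carbon bearing one hydrogen, and a carbon that bears a cyano group and one hydrogen. Its three-membered ring consists of C4, the methylene carbon C10 and the same unlabelled carbon, which the two rings share with C4. C4 carries H4. Counted off the drawing, the bonds to hydrogen are one on the carbon with the cyano group, one on each of the two shared carbons and two on C10, five altogether. C4-C10 breaks, and the three-membered ring opens. C4-H4 breaks and C10-H4 forms; the methylene group becomes a methyl group. O2-C4 rises to a double bond. Three of the four named atoms form a ring at the saddle point, and one changing bond lies outside it. The product `N#C[C@@H]1[C@H]([CH3:10])[C-:4]=[O+:2]1` keeps the four-membered ring and the cyano group. There C4 bears no hydrogen and is bonded to two ring atoms, O2 and the carbon that now holds the methyl group. C4 is drawn with a formal negative charge and O2 with a formal positive charge.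

Each reaction is a rearrangement of a molecule that holds carbon, nitrogen and oxygen. In each, one carbon-carbon bond breaks, one group moves to a nearby atom, and a bond from carbon to a heteroatom changes between single and double. The drawings also part in many respects. The first reaction runs in an open chain and the second reaction in a bicycle of two fused rings. The group that moves is a carbon unit with its own double bond in the first reaction and a single hydrogen atom in the second reaction. The product of the first reaction is drawn without formal charges, whereas the product of the second reaction is drawn with a pair of them. Read off the lists of changing bonds, one or more of the bonds that form or break in the second reaction end at a hydrogen atom, in the first reaction none does; both start from one molecule and end as one.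

Each barrier is counted from the minimum at the reactant end of the path; all stand at ωB97M-V/def2-TZVP on geometries from B3LYP-D3(BJ)/def2-SVP in the gas phase. Temperature 298.15 K; zero-point and thermal terms from a frequency calculation at B3LYP-D3(BJ)/def2-SVP. From electronic energy to free energy, the first reaction's barrier in kcal/mol reads 52.7 (electronic energy), 51.5 (zero-point energy added), 50.7 (enthalpy), 53.3 (free energy, harmonic, 1 atm), 52.6 (free energy, low modes after Grimme, 1 M). The barrier of the second reaction, kind by kind, in kcal/mol: 55.6 (electronic energy), 52.1 (with zero-point energy), 52.2 (enthalpy), 52.0 (free energy, harmonic, 1 atm), 52.0 (free energy, low modes after Grimme, 1 M). From 1 atm to 1 M neither free-energy barrier moves: in each reaction one species becomes one saddle point. Apart from the standard state, the last step moves the first reaction's barrier by -0.7 and the second's by 0.0 kcal/mol: the low modes' treatment after Grimme.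

Between the chain migration and the ring opening, the second reaction's barrier is the higher by 2.9 kcal/mol in electronic energy; in free energy (low modes after Grimme, 1 M) no more than 1.0 kcal/mol lies between the two. For the hydrogen transfer and the carbon-group transfer in turn, zero-point energy shifts the second reaction's barrier by -3.5 and the first reaction's by -1.2 kcal/mol; 2.3 kcal/mol lies between the two steps, and the lower one is the second reaction's. Counted against the bonds to hydrogen in the drawings, the first reaction has eight modes above 2,500 cm-1 in the reactant and eight at the saddle point; the second has five and four; in both the first count equals the number of bonds to hydrogen atoms. Sorted into the stretches of bonds to hydrogen and the rest, of the two zero-point steps the modes above 2,500 cm-1 give -0.9 in the first reaction and -4.5 kcal/mol in the second, 3.6 kcal/mol apart, the lower in the second reaction; all other modes together give -0.3 in the first and +1.0 kcal/mol in the second. Viewed as a pair, as in 79 of 100 pairs of this kind, the reaction with a hydrogen among the atoms whose bonds form or break has the lower zero-point step. The modes above 2,500 cm-1 are the stretches of the bonds to hydrogen; in the second reaction the one such bond that breaks has no stretch of that kind at the saddle point: it has become the motion over the barrier, which carries no zero-point energy: so the second reaction's barrier with zero-point energy falls. Among migrations of a carbon group through a ring of four atoms, -1.2 kcal/mol is the first reaction's zero-point step; the 2,894 reactions from one molecule with no hydrogen among the atoms whose bonds form or break, whose changing bonds close a ring of four, have a median of -1.9, with the first tenth at -3.3 and the last at -0.8 kcal/mol: it lies between the two tenths. For the passage of H4 from C4 to C10, -3.5 kcal/mol is the second reaction's zero-point step; the 830 reactions from one molecule, where a hydrogen goes from carbon to carbon, have a median of -3.7, with the first tenth at -5.2 and the last at -2.7 kcal/mol: it lies between the two tenths.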